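`C[C@@H]1[C@@H](C)[C@H:3]2[CH:2]=[CH:1][C@@H:4]1[C:5](=O)[O:9]2>>O=[C:5]=[O:9].C[C@@H]1[C@@H](C)[CH:3]=[CH:2][CH:1]=[CH:4]1`

`C[C@@H]1[C@@H](Br)[C@H:3]2[CH:2]=[CH:1][C@@H:4]1[C:5](=O)[O:9]2>>O=[C:5]=[O:9].C[C@@H]1[C@@H](Br)[CH:3]=[CH:2][CH:1]=[CH:4]1`

One class holds both reactions shown: taken from left to right as drawn, either one is a retro-Diels-Alder loss of carbon dioxide from the bicyclic adduct of a 2-pyrone and an alkene.

The bromo member has a bromine atom where the methyl member has a methyl group, and this is the one change between the two drawings. On the left-hand side of each reaction stands a single bicyclic molecule. Its six-membered carbon ring consists of C1, C2, C3, C4 and two unlabelled carbons, and a bridge of C5 and O9 spans C3 and C4, with C5 also bearing a carbonyl oxygen. On the right-hand side stand two molecules: carbon dioxide, which holds C5 and O9, and a cyclohexadiene, which holds the six ring carbons. In both reactions, C4-C5 and C3-O9 break, and the bridge is gone. C1-C2 drops to a single bond. C4-C1 and C2-C3 each rise to a double bond, and O9-C5 rises to a double bond. The changed group sits on the unlabelled ring carbon bonded to C3, next to an atom whose bonds change. On the left-hand side, C3 carries O9; on the right-hand side, C3 is an end of the C2-C3 double bond.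

Structures are not part of the comparison: reactants and products are those optimised at B3LYP-D3(BJ)/def2-SVP for both levels; lower means further towards the negative; at 1.0 kcal/mol or less apart, two reaction energies are too close to call; both reaction energies are defined alike: the difference between the separate, relaxed molecules of the two sides, with the left-hand side subtracted; neither the kind of energy nor the medium changes: each number is an electronic reaction energy in the gas phase. Taken at B3LYP/def2-SVP, the reaction energy is -7.7 kcal/mol in the methyl member's case and -11.6 kcal/mol in the bromo member's: the bromo member is lower in reaction energy by 3.9 kcal/mol. At B3LYP-D3(BJ)/def2-SVP, -2.0 kcal/mol is computed as the reaction energy of the methyl member, -5.8 kcal/mol as that of the bromo member: the bromo member is lower in reaction energy by 3.8 kcal/mol. Subtracting the methyl member's reaction energy from the bromo member's gives the energy of a formal exchange: the bromo member's reaction forwards, the methyl member's backwards. From B3LYP/def2-SVP to B3LYP-D3(BJ)/def2-SVP, +5.7 kcal/mol is the shift of the methyl member's reaction energy and +5.8 kcal/mol that of the bromo member's: the difference goes from -3.9 kcal/mol to -3.8 kcal/mol, a change of 0.1 kcal/mol. From 117 reactions of this class 115 pairs were formed and counted: the median sizes are 6.0 kcal/mol for the shift of a reaction energy and 0.2 kcal/mol for the change of a difference; in eight pairs out of ten the change stays at 0.6 kcal/mol or less; a lower member can be named at B3LYP/def2-SVP in 59 pairs: at B3LYP-D3(BJ)/def2-SVP the same member is lower in 47, the other in none, and the call is too close in 12; the pairs counted for the class include this pair. If a pair is a new one of this class, carry the difference at B3LYP/def2-SVP over unchanged; eight times out of ten the difference at B3LYP-D3(BJ)/def2-SVP lies within 0.6 kcal/mol of that; the lower member stays the lower in 47 of 59 pairs that can be ranked; one reaction energy alone shifts by 6.0 kcal/mol in the median, at least double the 0.2 kcal/mol of a difference; what is measured is the change of level, not the error of either level. In this pair the difference changes by 0.1 kcal/mol, within the rule's 0.6 kcal/mol; the bromo member stays the lower member, at B3LYP/def2-SVP and at B3LYP-D3(BJ)/def2-SVP.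

How often such an estimate holds was counted on some computed cases of the class; for further cases it may hold less often.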